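Start with what sits on the atoms that matter. In `Fc1cccc([C:8]#[N+:7][O-:9])c1` you find C8 bearing a benzene ring with a fluorine meta to it, and C8 is triple-bonded to N7, which has a formal plus charge and is bonded to O9, with its formal minus charge. In `FC(F)(F)[C:3]#[CH:4]` you find C3 and C4 joined by a triple bond: C3 bears a trifluoromethyl group, C4 a hydrogen. Here is the whole step: `Fc1cccc([C:8]#[N+:7][O-:9])c1.FC(F)(F)[C:3]#[CH:4]>>Fc1cccc(-[c:8]2[n:7][o:9][c:3](C(F)(F)F)[cH:4]2)c1`. The step drawn here, read from left to right, is a 1,3-dipolar cycloaddition of a nitrile oxide to an alkyne.

What stands on each side? On the left you have two separate molecules, the nitrile oxide with its chain C8, N7, O9, and the small alkyne. On the right you have one molecule, `Fc1cccc(-[c:8]2[cH:4][c:3](C(F)(F)F)[o:9][n:7]2)c1`, an isoxazole: a ring of five atoms in which N7 and O9 are neighbours, and which has no formal charges.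

Which bonds are new? You can count two. C8-C4 forms, and O9-C3 forms. Which alkyne carbon meets which end of the chain? The carbon with the hydrogen, C4, is bonded to the carbon with the aryl ring, C8, and the carbon with the trifluoromethyl group, C3, is bonded to the oxygen, O9.

And which bonds are gone? None, as drawn. What you do see is a change of drawn bond type: C8-N7 is a triple bond on the left and a double bond in the ring, and C4-C3 is likewise a triple bond on the left and a double bond in the ring.

Each reaction energy is taken between the separate, relaxed molecules of the two sides; all energies are electronic energies in the gas phase; the geometries come from B3LYP-D3(BJ)/def2-SVP and stay the same at both levels. This step's reaction energy reads -82.4 kcal/mol at M06-2X/def2-TZVP and -86.9 kcal/mol at ωB97M-V/def2-TZVP; that is a shift of -4.5 kcal/mol. Within the class, over 231 counted steps, the shift has its median at -4.8 kcal/mol; -5.4 kcal/mol to -3.9 kcal/mol holds eight of ten; among those counted, this step lies inside that span. With a further step of this class in hand, the reaction energy at ωB97M-V/def2-TZVP is estimated as the one at M06-2X/def2-TZVP less 4.8 kcal/mol, give or take 0.9 kcal/mol (how far the span above reaches from its median); what the margin covers is the shift's spread among the counted steps, not the error of either level. For this step the rule yields -82.4 kcal/mol less 4.8 kcal/mol, that is -87.2 kcal/mol, against -86.9 kcal/mol at ωB97M-V/def2-TZVP, 0.3 kcal/mol away, inside the margin.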